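The starting molecule is an imidic acid ester: a carbon that carries a double bond to an imine nitrogen, a hydroxyl group and the oxygen of a sec-butyl group. The labelled reaction is `[H]/[N:9]=[C:6](\O)O[CH:2](C)[CH2:4][CH3:8]>>C[CH:2]1O[C:6]1(O)[NH2:9].[CH2:8]=[CH2:4]`. It ends in an epoxide bearing amino, hydroxyl and methyl groups, next to ethene. As drawn, C2-C6 and N9-H8 form, while C2-C4 and C8-H8 break. In the calculation, the product end of the path is one complex in which the product molecules lie side by side.

Reactant end of the path, transition state, product end: in that order, the Wiberg orders (IAO basis, at B3LYP-D3(BJ)/def2-SVP) of the bonds that change: C2-C6 0.00, 0.39, 0.94; N9-H8 0.02, 0.58, 0.91; C2-C4 1.00, 0.45, 0.00; C8-H8 0.94, 0.31, 0.01; C4-C8 1.03, 1.44, 2.02; C6-N9 1.76, 1.33, 1.06. H8 is a hydrogen of the terminal methyl group of the butyl chain, and it ends on the imine nitrogen; C2-C6 is the bond that closes the three-membered ring between the oxygen-bearing carbon of the chain and the imidate carbon. According to the computed bond orders, among the bonds that form or break the one furthest along at the transition state is C8-H8, which breaks, at 67% of its change in bond order; the one least far along is C2-C6, which forms, at 41%.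

Atom by atom, the IAO charge, at B3LYP-D3(BJ)/def2-SVP, in e at the reactant end of the path, the transition state, the product end: C2 0.11, -0.01, 0.06; C4 -0.24, -0.21, -0.27; C8 -0.39, -0.45, -0.28; H8 0.15, 0.23, 0.25; N9 -0.56, -0.50, -0.54; C6 0.52, 0.53, 0.47. C2 is the chain carbon attached to the ester oxygen; it also holds a methyl group and the ethyl arm that leaves as ethene. On the computed charges, among the named atoms C2 has become more negative by 0.12 e on the way to the transition state, more than any other. Reactant end of the path, transition state, product end: in that order, the sum of the Wiberg orders of the changing bonds that end at one atom: C2 (C2-C6 and C2-C4): 1.00, 0.84, 0.94, the transition state's the lowest of the three.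

For this exchange of the ethyl arm at C2 against the imidate carbon, with H8 passing across a ring of six reacting atoms, the calculation finds a barrier of 99.3 kcal/mol in electronic energy above the minimum at the reactant end of the path at ωB97M-V/def2-TZVP//B3LYP-D3(BJ)/def2-SVP in the gas phase.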